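`FC(F)(F)[C:8]#[N+:4][O-:3].c1coc([C:2]2=[CH:5]CCC2)n1`

The left side of the reaction holds a nitrile oxide with a trifluoromethyl group on C8 and a cyclopentene whose alkene carbon C2 bears an oxazole ring, while the other alkene carbon, C5, bears hydrogen: `FC(F)(F)[C:8]#[N+:4][O-:3].c1coc([C:2]2=[CH:5]CCC2)n1>>FC(F)(F)[C:8]1=[N:4][O:3][C@:2]2(c3ncco3)CCC[C@H:5]12`. N4 stands between C8 and O3 in the first molecule. Two bonds form, C8-C5 and O3-C2, while C5-C2 drops to a single bond and C8-N4 drops from a triple to a double bond. O3 thus ends on the carbon that bears the oxazole ring, and C8 on the carbon that bears hydrogen.

As drawn, from left to right, this step is a 1,3-dipolar cycloaddition of a nitrile oxide to an alkene.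

The saddle point of this step and the minima on both sides were optimised at B3LYP-D3(BJ)/def2-SVP, and every other level named below is a single point on those geometries. At the saddle point the reacting atoms form a ring of five atoms. How high is the barrier at each of these levels? What reaction energy does each give? And how far does each barrier lie from the figure at the geometry's own level?

Unless the sentence names something else, read every energy as electronic energy at B3LYP-D3(BJ)/def2-SVP in the gas phase and every barrier as measured from the separated molecules. The geometry's own level gives a barrier that comes to 3.0 kcal/mol in electronic energy above the separated molecules at B3LYP-D3(BJ)/def2-SVP in the gas phase. One functional with two basis sets comes next, and the first single point yields a barrier that comes to 7.5 kcal/mol in electronic energy above the separated molecules at M06-2X/6-31G(d)//B3LYP-D3(BJ)/def2-SVP in the gas phase. The second of that pair returns a barrier that comes to 8.3 kcal/mol in electronic energy above the separated molecules at M06-2X/6-311+G(d,p)//B3LYP-D3(BJ)/def2-SVP in the gas phase. The third single point yields a barrier that comes to 7.4 kcal/mol in electronic energy above the separated molecules at PBE0-D3(BJ)/def2-TZVP//B3LYP-D3(BJ)/def2-SVP in the gas phase. The fourth brings a barrier that comes to 11.1 kcal/mol in electronic energy above the separated molecules at ωB97X-D/def2-TZVP//B3LYP-D3(BJ)/def2-SVP in the gas phase, and the fifth brings a barrier that comes to 9.4 kcal/mol in electronic energy above the separated molecules at ωB97M-V/def2-TZVP//B3LYP-D3(BJ)/def2-SVP in the gas phase.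

Now the two ends of the step. The optimisation level itself assigns a reaction energy of -48.1 kcal/mol in electronic energy between the separate, relaxed molecules of the two sides at B3LYP-D3(BJ)/def2-SVP in the gas phase. The pair of single points on one functional supplies a reaction energy of -59.2 kcal/mol in electronic energy between the separate, relaxed molecules of the two sides at M06-2X/6-31G(d)//B3LYP-D3(BJ)/def2-SVP in the gas phase, then a reaction energy of -56.5 kcal/mol in electronic energy between the separate, relaxed molecules of the two sides at M06-2X/6-311+G(d,p)//B3LYP-D3(BJ)/def2-SVP in the gas phase. The third single point supplies a reaction energy of -50.5 kcal/mol in electronic energy between the separate, relaxed molecules of the two sides at PBE0-D3(BJ)/def2-TZVP//B3LYP-D3(BJ)/def2-SVP in the gas phase. The fourth and fifth supply a reaction energy of -50.3 kcal/mol in electronic energy between the separate, relaxed molecules of the two sides at ωB97X-D/def2-TZVP//B3LYP-D3(BJ)/def2-SVP in the gas phase and a reaction energy of -56.4 kcal/mol in electronic energy between the separate, relaxed molecules of the two sides at ωB97M-V/def2-TZVP//B3LYP-D3(BJ)/def2-SVP in the gas phase.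

Each barrier can now be set against the geometry's own level, in the same order. For the first single point, in electronic energy in the gas phase, the change from B3LYP-D3(BJ)/def2-SVP to M06-2X/6-31G(d)//B3LYP-D3(BJ)/def2-SVP raises the barrier, counted from the separated molecules, by 4.5 kcal/mol. For the second, in electronic energy in the gas phase, the change from B3LYP-D3(BJ)/def2-SVP to M06-2X/6-311+G(d,p)//B3LYP-D3(BJ)/def2-SVP raises the barrier, counted from the separated molecules, by 5.3 kcal/mol. For the third, in electronic energy in the gas phase, the change from B3LYP-D3(BJ)/def2-SVP to PBE0-D3(BJ)/def2-TZVP//B3LYP-D3(BJ)/def2-SVP raises the barrier, counted from the separated molecules, by 4.4 kcal/mol. For the fourth, in electronic energy in the gas phase, the change from B3LYP-D3(BJ)/def2-SVP to ωB97X-D/def2-TZVP//B3LYP-D3(BJ)/def2-SVP raises the barrier, counted from the separated molecules, by 8.1 kcal/mol. For the fifth, in electronic energy in the gas phase, the change from B3LYP-D3(BJ)/def2-SVP to ωB97M-V/def2-TZVP//B3LYP-D3(BJ)/def2-SVP raises the barrier, counted from the separated molecules, by 6.4 kcal/mol.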